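Start with what sits on the reacting atoms. One partner is `[CH:9]#[N+:3][CH2-:6]`, three atoms in a row: C9 carries one hydrogen, N3 in the middle carries the formal positive charge, and C6 is a methylene end with the formal negative charge. The other partner is `C[C:7](C)=[CH:5]C=O`. Here C7 carries two methyl groups, and C5 carries one hydrogen and the aldehyde group. The product is `C[C:7]1(C)[CH2:6][N:3]=[CH:9][C@H:5]1C=O`, a ring of five atoms in which the two methyl groups and the aldehyde group sit on neighbouring ring carbons.

Reading the two sides against each other gives the list of changes. C9-C5 forms, and C6-C7 forms. C5-C7 is drawn double in the aldehyde partner and drops to a single bond in the ring, and C9-N3 drops from a triple to a double bond. So the methylene end goes to the carbon with the two methyl groups, and the carbon with one hydrogen goes to the carbon next to the aldehyde. In the transition state, the aldehyde carbonyl group is s-cis to the reacting C5-C7 double bond.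

That leaves several things open which the drawings do not tell. How high is the climb? Where on the path does the top lie? How long are the two new bonds there, and how much bonding is already in them? Does the ring close in one go, or is there a stop on the way?

Some conventions are needed for the numbers. For the energies, unless something else is named, an energy here is an electronic energy at B3LYP-D3(BJ)/def2-SVP in the gas phase, and a barrier is counted from the complex of the two partners. For the bonding, the bond orders are of Wiberg's kind, in the IAO basis and the charges are IAO charges.

As for a stop on the way, the path has a single stage. There is one saddle point to find, then, and the thing to look at in it is the pair of gaps, from C9 to C5 and from C6 to C7. At that saddle point, 32% into the stretch of the path in which the bonds change, the electronic energy at B3LYP-D3(BJ)/def2-SVP in the gas phase stands at 9.1 kcal/mol above the complex of the two partners; C9-C5 is 2.52 Å long (bond order 0.18), C6-C7 is 2.31 Å long (0.30). For its place on the path, judged by how far the bond changes have come, the transition state is early.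

For the height of the climb, the optimised structures yield a barrier in electronic energy above the complex of the two partners at B3LYP-D3(BJ)/def2-SVP in the gas phase that comes to 9.1 kcal/mol. A second look at the same geometries with another functional returns a barrier in electronic energy above the complex of the two partners at ωB97M-V/def2-TZVP//B3LYP-D3(BJ)/def2-SVP in the gas phase that comes to 11.0 kcal/mol.

Beyond the top, each new bond can be asked the same thing: where does it pass the midpoint of its own change? In the calculation, C9-C5 reaches half of its change at 59% of the stretch of the path in which the bonds change. For the other bond, C6-C7 reaches half of its change at 44% of that stretch.

What remains is the product side of the path. The things to look at there are again the two gaps and the energy relative to the starting complex. How close are the four carbons to the distances of a closed ring, and where does the energy stand? On that side, 75% into the stretch of the path in which the bonds change, the electronic energy at B3LYP-D3(BJ)/def2-SVP in the gas phase stands at 18.5 kcal/mol below the complex of the two partners; C9-C5 is 2.07 Å long (bond order 0.64), C6-C7 is 1.75 Å long (0.86).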